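`O=[C:5]=[CH:6]Cl.COC(=O)[CH:7]=[O:2]>>COC(=O)[C@@H:7]1[C@@H:6](Cl)[C:5](=O)[O:2]1`

`O=[C:5]=[CH:6]Cl.CC(C)[CH:7]=[O:2]>>CC(C)[C@@H:7]1[C@@H:6](Cl)[C:5](=O)[O:2]1`

Each of the two reactions drawn here, read from left to right, is a [2+2] cycloaddition of a ketene with a carbonyl compound to a beta-lactone.

The one change between the two structures is the group on C7: the methoxycarbonyl member carries an ester group there, its carbonyl carbon bonded to C7 and to a methoxy oxygen, and the isopropyl member carries a branched alkyl group, its central carbon bonded to C7 and to two methyl groups. C7 is a reacting atom, the aldehyde carbon of each carbonyl partner, and the varied group sits directly on it, with one hydrogen as the other substituent. O2 is the aldehyde oxygen, doubly bonded to C7. The ketene partner is common to both members: C5 is doubly bonded to its oxygen and to C6, and C6 bears one chlorine and one hydrogen. In both members two bonds form, C6-C7 and C5-O2. C6-C5 drops to a single bond, C7-O2 drops to a single bond, and no atom leaves. Each product contains a four-membered lactone ring of one oxygen and three carbons. The ring runs O2, C5, C6, C7; C5 keeps its exocyclic carbonyl oxygen, C6 keeps its chlorine, and C7 keeps the varied group.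

The geometries come from B3LYP-D3(BJ)/def2-SVP for both levels; every barrier below is an electronic energy in the gas phase; gaps of 1.0 kcal/mol or less are left uncalled; either member's barrier starts from the separated molecules. At B3LYP/def2-SVP one finds a barrier of 16.0 kcal/mol for the methoxycarbonyl member and of 17.1 kcal/mol for the isopropyl member; between the two lies a gap of 1.1 kcal/mol, the methoxycarbonyl member being the lower. The barriers at B3LYP-D3(BJ)/def2-SVP are 11.2 kcal/mol for the methoxycarbonyl member and 12.5 kcal/mol for the isopropyl member; the methoxycarbonyl member's is the lower by 1.3 kcal/mol. The methoxycarbonyl member's barrier moves by -4.8 kcal/mol from B3LYP/def2-SVP to B3LYP-D3(BJ)/def2-SVP, the isopropyl member's by -4.6 kcal/mol; the gap between the two, counted as the isopropyl member's barrier less the methoxycarbonyl member's, changes from +1.1 kcal/mol to +1.3 kcal/mol, by 0.2 kcal/mol. Over 461 counted pairs, made of 357 reactions of this class, barriers move by 5.6 kcal/mol in the median, gaps by 0.7 kcal/mol, each taken without its sign; in eight of ten pairs the gap moves by 1.4 kcal/mol at most; the order that is called at B3LYP/def2-SVP, in 356 pairs, stands at B3LYP-D3(BJ)/def2-SVP in 318, is turned round in 1 and is too close to call in 37; this pair is one of those counted. With a further pair of the class in view, the gap at B3LYP/def2-SVP carries over to B3LYP-D3(BJ)/def2-SVP as it is, within 1.4 kcal/mol in eight cases of ten; a barrier by itself moves by 5.6 kcal/mol in the median, at least twice as far as a gap (0.7 kcal/mol); these numbers are on the change of level alone, not on how true either level is. With 0.2 kcal/mol, the move of this pair's gap lies within the 1.4 kcal/mol that eight of ten keep; the pair's order holds: the methoxycarbonyl member has the lower barrier at B3LYP/def2-SVP and at B3LYP-D3(BJ)/def2-SVP.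

How often such an estimate holds was counted on some computed cases of the class; for further cases it may hold less often.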